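`c1ccc(-[c:8]2o[cH:5][cH:3][cH:9]2)cc1.FC(F)C[CH:7]=[O:4]`

Let us write on the board the two bonds this step has to make, C5-C7 and C8-O4, in the reaction as drawn: `c1ccc(-[c:8]2o[cH:5][cH:3][cH:9]2)cc1.FC(F)C[CH:7]=[O:4]>>FC(F)C[C@@H:7]1[C@H:5]2O[C@:8](c3ccccc3)([CH:9]=[CH:3]2)[O:4]1`. Alongside them, C7-O4 drops to a single bond, C5-C3 and C9-C8 drop to single bonds, and C3-C9 rises to a double bond. We read the labels off the ring: C8 carries the phenyl group, C5 carries a hydrogen, and C3 and C9 are the two carbons between them. The aldehyde brings C7 to C5 and O4 to C8. In the product the ring oxygen links C5 and C8 as a bridge of one atom, C3 and C9 link them as a bridge of two, and C7 and O4 link them as another bridge of two. At the optimised saddle point the reacting atoms form a ring of six atoms, in the endo shape.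

As drawn, from left to right, this step is a hetero-Diels-Alder reaction of a diene with a heterodienophile.

Now we come to the questions on our list. How high is the barrier of this step? From which starting point do we count it? And how far does the number move when we keep the structures and change the method?

We fix our terms: energies are given in electronic energy at ωB97M-V/def2-TZVP//B3LYP-D3(BJ)/def2-SVP in the gas phase and a barrier is counted from the separated molecules, unless something else is named. The calculation gives this saddle point a 22.7 kcal/mol barrier in electronic energy above the separated molecules at ωB97M-V/def2-TZVP//B3LYP-D3(BJ)/def2-SVP in the gas phase.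

The two molecules also meet in a complex, and that minimum at the reactant end of the path is a starting point of its own. The same saddle point also has a 27.0 kcal/mol barrier in electronic energy above the complex of the two partners at ωB97M-V/def2-TZVP//B3LYP-D3(BJ)/def2-SVP in the gas phase. How far apart do the two zeros lie? Counted from the complex of the two partners the barrier in electronic energy at B3LYP-D3(BJ)/def2-SVP in the gas phase is 6.4 kcal/mol higher than counted from the separated molecules. Keep basis-set superposition in mind: with a double-zeta basis, partners that sit close use each other's basis functions, so the complex and the saddle point both come out a few kcal/mol too low relative to the separated molecules.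

Let us leave the zero there and turn to the method, with the geometries untouched. Level after level on the same structures (the saddle point and the minima on both sides, from B3LYP-D3(BJ)/def2-SVP), the barrier in electronic energy above the separated molecules in the gas phase reads 21.1 kcal/mol at B3LYP-D3(BJ)/def2-SVP, 19.7 kcal/mol at B3LYP-D3(BJ)/6-31G(d), 21.6 kcal/mol at M06-2X/6-31G(d), 17.9 kcal/mol at PBE0-D3(BJ)/def2-SVP and 22.7 kcal/mol at ωB97M-V/def2-TZVP. We walk along that row one entry at a time. With B3LYP-D3(BJ)/def2-SVP as the reference, B3LYP-D3(BJ)/6-31G(d)//B3LYP-D3(BJ)/def2-SVP gives a barrier, counted from the separated molecules, that is 1.4 kcal/mol lower, in electronic energy in the gas phase. Next on the board, with B3LYP-D3(BJ)/def2-SVP as the reference, M06-2X/6-31G(d)//B3LYP-D3(BJ)/def2-SVP moves the barrier, counted from the separated molecules, by no more than 0.5 kcal/mol, in electronic energy in the gas phase: the two values count as about the same. The walk ends here: with B3LYP-D3(BJ)/def2-SVP as the reference, PBE0-D3(BJ)/def2-SVP//B3LYP-D3(BJ)/def2-SVP gives a barrier, counted from the separated molecules, that is 3.2 kcal/mol lower, in electronic energy in the gas phase.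

Where does the step lead? The step has a reaction energy of 15.1 kcal/mol in electronic energy between the minima at the two ends of the path at B3LYP-D3(BJ)/def2-SVP in the gas phase. It also has a reaction energy of 7.6 kcal/mol in electronic energy between the minima at the two ends of the path at ωB97M-V/def2-TZVP//B3LYP-D3(BJ)/def2-SVP in the gas phase.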